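Which bonds have to be made and broken in `C/[CH:4]=[CH:6]/[N-:2][N+:5]#[C:3]c1ccc(C#N)cc1>>C[C@H:4]1[CH:6]=[N:2][N:5]=[C:3]1c1ccc(C#N)cc1`, and what does each reacting atom carry as the step is drawn?

C3-C4 is the bond to be made; what has to break is one of the three links of C3-N5 and one of the two links of C6-C4. The step drawn here, read from left to right, is a 1,5-electrocyclisation of an N-vinyl nitrile imine. The left side is an open chain. C4 carries a methyl group and a hydrogen and is double-bonded to C6, which carries a hydrogen and is singly bonded to N2. N2 bears the formal negative charge and a single bond to N5, which bears the formal positive charge and a triple bond to C3. C3 carries a phenyl ring with a cyano group in the para position. The right side is a neutral five-membered ring of C3, C4, C6, N2 and N5, with its two nitrogens adjacent. N2-C6 rises to a double bond, the one link gained besides C3-C4. C4 now carries four different partners, the methyl group, a hydrogen, C6 and C3, and is drawn as a stereocentre of one defined configuration.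

All energies are electronic energies in the gas phase; reaction energies are differences between the reactant and the product, each at its lowest located minimum; one set of geometries, optimised at B3LYP-D3(BJ)/def2-SVP, serves both levels. This step's reaction energy reads -31.6 kcal/mol at B3LYP/def2-SVP and -35.9 kcal/mol at B3LYP-D3(BJ)/def2-SVP; the shift is -4.3 kcal/mol. Over 153 counted steps of this class, the shift has its median at -1.8 kcal/mol; -2.5 kcal/mol to -0.8 kcal/mol holds eight of ten; this step is among those counted and lies under that span. On a further step of the class, the class's rule gives that step's reaction energy at B3LYP-D3(BJ)/def2-SVP as the one at B3LYP/def2-SVP less 1.8 kcal/mol; 1.0 kcal/mol is the margin, that span's farthest reach from its median; the margin tells how well the one level can stand in for the other in this class, not how accurate either is; 1.0 kcal/mol of margin on a median of 1.8 kcal/mol is more than half: what carries to a further step is the direction of the shift more than its size. For this step the rule yields -31.6 kcal/mol less 1.8 kcal/mol, that is -33.4 kcal/mol; at B3LYP-D3(BJ)/def2-SVP the calculation gives -35.9 kcal/mol; the difference, 2.5 kcal/mol, is outside the margin; if the 1.8 kcal/mol is left out, the gap comes to 4.3 kcal/mol. B3LYP-D3(BJ)/def2-SVP puts this step's reaction energy too high: on the same geometries ωB97M-V/def2-TZVP gives -50.4 kcal/mol.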